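In `[H]/[N:9]=[N:7]/[C:4](=C)[C:2](N)=O>>C=[C:4]=[N:7][NH:9][C:2](N)=O`, C2-N9 has to form and C2-C4 has to break. Steps of two public data sets, computed anew, with the same pattern of forming, breaking and order-changing bonds between the same elements make up its class.

The starting material is a diazene joined to a vinyl carbon. N9 carries one hydrogen and a double bond to N7, and N7 has a single bond to C4. C4 has three partners: N7, a terminal methylene carbon through a double bond, and C2. C2 is the carbonyl carbon of a primary amide, with a double bond to oxygen and a single bond to an amino group. No formal charge stands on any atom on either side of the arrow, and the step has one reactant and one product, made of the same atoms.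

The amide group changes its point of attachment. C2 leaves C4 and ends up on N9, the outer nitrogen, two atoms along the chain from C4. The chain in between takes up the change: C4-N7 rises to a double bond and N7-N9 drops to a single bond. The methylene carbon, the oxygen and the amino nitrogen carry no labels, and each keeps the bonds it has as drawn. The hydrogen on N9 stays in place. In the product, C4 carries two double bonds and nothing else, one to the methylene carbon and one to N7, while N9 bears its hydrogen, N7 and the amide carbon. At the saddle point, the reacting atoms C2, C4, N7 and N9 form a ring of four atoms.

Geometries from B3LYP-D3(BJ)/def2-SVP; on them electronic energies in the gas phase, barriers from the minimum at the reactant end of the path. 68.9 kcal/mol at M06-2X/def2-TZVP, 68.2 kcal/mol at ωB97M-V/def2-TZVP: this step's barrier moves by -0.7 kcal/mol between the two. In its class, 30 steps computed alike, the same change comes to -0.2 kcal/mol in the median and to between -0.7 kcal/mol and +0.5 kcal/mol in eight of ten: this step lies at the lower edge of that span. Between M06-2X/def2-TZVP and ωB97M-V/def2-TZVP the class's median move is small, -0.2 kcal/mol: on a next step of this class computed alike it is the allowance that counts: 0.7 kcal/mol around the barrier at M06-2X/def2-TZVP with the median added, as in eight of ten or more of these steps. On this step itself 68.9 kcal/mol with the median added gives 68.7 kcal/mol, 0.5 kcal/mol from the 68.2 kcal/mol at ωB97M-V/def2-TZVP: within that allowance; taken as it is, the barrier at M06-2X/def2-TZVP misses that at ωB97M-V/def2-TZVP by 0.7 kcal/mol; this step is one of the 30 steps counted.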